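In `C[Si](C)(C)[C@:5]12[CH:1]=[CH:6][C@H:2]([O:7][C:8]1=O)[C:9](Br)=[CH:3]2>>C[Si](C)(C)[c:5]1[cH:1][cH:6][cH:2][c:9](Br)[cH:3]1.O=[C:8]=[O:7]`, the bonds that have to break are C5-C8 and C2-O7, and no bond has to be made between atoms that stand apart on the left. As drawn, from left to right, this step is a retro-Diels-Alder loss of carbon dioxide from the bicyclic adduct of a 2-pyrone and an alkyne.

The reactant is one molecule: a six-membered carbon ring spanned by a two-atom lactone bridge. That bridge runs from C5 through the carbonyl carbon C8 and the ring oxygen O7 to C2. C5 carries the trimethylsilyl group and C2 carries a hydrogen; C8 also bears the carbonyl oxygen. The carbon C9, bonded to C2, carries the bromine. Both C5 and C2 are drawn as stereocentres on the left, and the right side has none.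

Two molecules stand on the right. One is carbon dioxide, made up of C8, O7 and the carbonyl oxygen of the lactone, and O7-C8 rises to a double bond. The other is a benzene ring of the carbons C5, C1, C6, C2, C9 and C3, with the trimethylsilyl group at C5 and the bromine at C9, and C3 between those two carbons. C1-C6 and C3-C9 are drawn as double bonds in the reactant, and C5-C1, C5-C3, C6-C2 and C2-C9 as single bonds; in the product they are bonds of the benzene ring.

The class is one in which one molecule becomes two; both reaction energies are differences between the separate, relaxed molecules of the two sides, product side less reactant side; a single level serves throughout, B3LYP-D3(BJ)/def2-SVP in the gas phase, for geometries and harmonic frequencies too; 298.15 K, every species an ideal gas at 1 atm. The electronic reaction energy of this step, -47.9 kcal/mol, becomes -61.9 kcal/mol in free energy: the correction amounts to -14.0 kcal/mol. By itself the entropy term is -13.2 kcal/mol: each of the two products has translation and rotation of its own, where the one reactant had a single share; beside the entropy term stands -0.8 kcal/mol of zero-point energy and thermal enthalpy. Over 8,144 computed steps of every class in which one molecule becomes two (up to 24 non-hydrogen atoms), the corrections have their median at -15.1 kcal/mol; -17.1 kcal/mol to -13.3 kcal/mol holds four in five; where no class is known, take 15.1 kcal/mol off the electronic reaction energy and keep a margin of 2.0 kcal/mol. That margin comes from the steps counted, most of which lose a small molecule, and does not hold for every class: many steps that split a molecule take off about 18 kcal/mol. In this one class 367 steps are counted: median correction -13.5 kcal/mol, four fifths of them between -14.4 kcal/mol and -12.9 kcal/mol; this step lies inside that range. The finer rule puts the reaction energy in free energy of a further step of the class at its electronic reaction energy less 13.5 kcal/mol, margin 0.9 kcal/mol (how far that range reaches from its median); the two margins come from how far the corrections scatter; the error of the level itself is in neither. Worked on this step, the rule by the count of molecules gives -63.0 kcal/mol; computed: -61.9 kcal/mol; 1.1 kcal/mol apart, inside the count's margin of 2.0 kcal/mol. Worked with the class's median, -47.9 kcal/mol less 13.5 kcal/mol comes to -61.4 kcal/mol, 0.5 kcal/mol from the computed -61.9 kcal/mol, inside the class's margin of 0.9 kcal/mol; on this step the class's rule is the closer of the two.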